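`COC(=O)c1cc[c:2]([C:1](=[O:9])[N-:7][Cl:6])cc1`

Let us start with what the drawing gives us. We have a benzene ring, and its carbon C2 carries the carbonyl carbon C1. On C1 sit the oxygen O9 and the nitrogen N7, which bears the formal negative charge and holds the chlorine Cl6. Para to C2, on the far side of the ring, stands the methyl ester group, and it takes no part in the bond changes we are about to write down.

We put the step on the board: `COC(=O)c1cc[c:2]([C:1](=[O:9])[N-:7][Cl:6])cc1>>COC(=O)c1cc[c:2]([N:7]=[C:1]=[O:9])cc1.[Cl-:6]`.

As drawn, from left to right, this step is a Hofmann rearrangement of an N-haloamide anion to an isocyanate and a halide ion.

Reading across the arrow, we count one bond that forms and two that break. C2-N7 forms, C2-C1 breaks and N7-Cl6 breaks. On the right, C1-N7 rises to a double bond, and Cl6 stands alone as chloride.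

What should we make of this before any numbers go up? From the structures one would expect the ring to slide from C1 onto N7 like a nucleophile while chloride departs. The forecaster reasoned that the ester group would pull electron density out of the ring and away from C2. That should make the bridged arrangement less favourable and raise the barrier. The forecaster also thought that the ester would stabilise the starting anion by conjugation through the ring, but was mistaken about the conjugation: the charge is shared by N7 and O9 and cannot spread into the ring, so the ester's pull on it is mainly inductive. On the forecaster's premise, that stabilisation too should raise a barrier counted from the reactant.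

The far end of the step should lie downhill. The forecaster pictured a neutral, conjugated isocyanate and a free chloride ion. It reasoned that the surrounding continuum would stabilise that ion effectively. The weak nitrogen-chlorine bond should give way to a strong carbon-nitrogen bond plus the cumulated double bonds.

Now, how high is the climb? Barriers are counted from the reactant at its lowest located minimum; unless something else is named they are given in electronic energy, in a conductor-like polarizable continuum model of water, at ωB97M-V/def2-TZVP//B3LYP-D3(BJ)/ma-def2-SVP (with p functions on hydrogen); the geometries were optimised in that medium too.

The calculation finds a 23.2 kcal/mol barrier in electronic energy above the reactant at its lowest located minimum at ωB97M-V/def2-TZVP//B3LYP-D3(BJ)/ma-def2-SVP (with p functions on hydrogen) in a conductor-like polarizable continuum model of water.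

The blind forecast of 27.0 kcal/mol for the barrier in electronic energy above the reactant at its lowest located minimum at ωB97M-V/def2-TZVP//B3LYP-D3(BJ)/ma-def2-SVP (with p functions on hydrogen) in a conductor-like polarizable continuum model of water came out 3.8 kcal/mol too high.

That is the bare electronic figure, and we can now walk through the other kinds of energy for this one saddle point. Next on the board goes a 21.4 kcal/mol barrier in electronic energy with zero-point energy above the reactant at its lowest located minimum at ωB97M-V/def2-TZVP//B3LYP-D3(BJ)/ma-def2-SVP (with p functions on hydrogen) in a conductor-like polarizable continuum model of water. Beside it we write a 21.6 kcal/mol barrier in enthalpy above the reactant at its lowest located minimum at ωB97M-V/def2-TZVP//B3LYP-D3(BJ)/ma-def2-SVP (with p functions on hydrogen) in a conductor-like polarizable continuum model of water.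

The next entry is the quantity that enters a rate constant, the difference between the saddle point and the reactant once the thermal terms and the entropy are counted.

The harmonic treatment gives a 21.1 kcal/mol barrier in free energy (harmonic, 1 atm) above the reactant at its lowest located minimum at ωB97M-V/def2-TZVP//B3LYP-D3(BJ)/ma-def2-SVP (with p functions on hydrogen) in a conductor-like polarizable continuum model of water. Treating the low modes after Grimme, we have a 21.0 kcal/mol barrier in free energy (low modes after Grimme, 1 atm) above the reactant at its lowest located minimum at ωB97M-V/def2-TZVP//B3LYP-D3(BJ)/ma-def2-SVP (with p functions on hydrogen) in a conductor-like polarizable continuum model of water. Changing the standard state, we write a 21.1 kcal/mol barrier in free energy (harmonic, 1 M) above the reactant at its lowest located minimum at ωB97M-V/def2-TZVP//B3LYP-D3(BJ)/ma-def2-SVP (with p functions on hydrogen) in a conductor-like polarizable continuum model of water and a 21.0 kcal/mol barrier in free energy (low modes after Grimme, 1 M) above the reactant at its lowest located minimum at ωB97M-V/def2-TZVP//B3LYP-D3(BJ)/ma-def2-SVP (with p functions on hydrogen) in a conductor-like polarizable continuum model of water.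

Now we leave the geometries alone and change only the method behind the energy.

With the saddle point and the minima on both sides kept as optimised at B3LYP-D3(BJ)/ma-def2-SVP (with p functions on hydrogen), the barrier in electronic energy above the reactant at its lowest located minimum in a conductor-like polarizable continuum model of water comes to 15.7 kcal/mol at B3LYP-D3(BJ)/ma-def2-SVP (with p functions on hydrogen), 20.9 kcal/mol at PBE0-D3(BJ)/def2-TZVP, 21.8 kcal/mol at ωB97X-D/def2-TZVP and 23.2 kcal/mol at ωB97M-V/def2-TZVP.

Where does the step lead us? The path ends with a reaction energy in electronic energy between the minima at the two ends of the path at ωB97M-V/def2-TZVP//B3LYP-D3(BJ)/ma-def2-SVP (with p functions on hydrogen) in a conductor-like polarizable continuum model of water that comes to -36.7 kcal/mol. The geometry's own level gives a reaction energy in electronic energy between the minima at the two ends of the path at B3LYP-D3(BJ)/ma-def2-SVP (with p functions on hydrogen) in a conductor-like polarizable continuum model of water that comes to -45.7 kcal/mol. The separated species show a reaction energy in electronic energy between the separate, relaxed molecules of the two sides at ωB97M-V/def2-TZVP//B3LYP-D3(BJ)/ma-def2-SVP (with p functions on hydrogen) in a conductor-like polarizable continuum model of water that comes to -35.1 kcal/mol.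

Concerning the overall energy change, the blind forecast of -38.0 kcal/mol for the reaction energy in electronic energy between the separate, relaxed molecules of the two sides at ωB97M-V/def2-TZVP//B3LYP-D3(BJ)/ma-def2-SVP (with p functions on hydrogen) in a conductor-like polarizable continuum model of water came out 2.9 kcal/mol too low.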